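The bonds to be made and broken are those between the labelled atoms of this reaction: `CC(C)(C)O[C:1](=[CH2:8])[CH-:9][N+:6](C)=[CH2:4]>>CC(C)(C)O[C:1]1=[CH:9][N:6](C)[CH2:4][CH2:8]1`. As drawn, from left to right, this step is a 1,5-electrocyclisation of a C-vinyl azomethine ylide. One new bond has to be made, C4-C8, and as drawn none breaks outright. The rest is a shift of double bonds. N6-C4 drops to a single bond, C1-C8 drops to a single bond, and C9-C1 rises to a double bond.

Leaving the substituents aside, the starting molecule is an open chain of five atoms that runs C8, C1, C9, N6, C4. One end of the chain is C8, a methylene end double-bonded to C1. The other end is C4, a methylene end double-bonded to N6. C1 carries a tert-butoxy group through its oxygen and has no hydrogen. C9, between C1 and N6, carries one hydrogen and the formal negative charge. N6 carries a methyl group and the formal positive charge. The two charges stand on neighbouring atoms, and the molecule as a whole is neutral. Nothing is added or lost in the step: reactant and product are isomers.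

In the product the two methylene ends are joined, and the chain has closed to a five-membered ring holding one nitrogen. The formal charges are gone. N6 is a neutral nitrogen bearing its methyl group, C4 and C9, and the one double bond of the ring has the tert-butoxy group on C1 and the hydrogen on C9.

Gas phase, electronic energies, barriers from the reactant at its lowest located minimum; the geometries come from B3LYP-D3(BJ)/def2-SVP. Between B3LYP-D3(BJ)/def2-SVP and ωB97M-V/def2-TZVP this step's barrier moves by -0.6 kcal/mol: from 10.1 kcal/mol to 9.5 kcal/mol. Of its class 93 steps are computed alike: for them that move has a median of -1.6 kcal/mol, and eight of ten lie between -1.9 kcal/mol and -0.6 kcal/mol: this step lies at the upper edge of that span. A next step of this class computed alike: its barrier at B3LYP-D3(BJ)/def2-SVP plus the class's median, give or take 1.0 kcal/mol, is what to expect at ωB97M-V/def2-TZVP: it held in eight of ten or more of these steps. On this step itself 10.1 kcal/mol with the median added gives 8.5 kcal/mol, 1.0 kcal/mol from the 9.5 kcal/mol at ωB97M-V/def2-TZVP: within that allowance; taken as it is, the barrier at B3LYP-D3(BJ)/def2-SVP misses that at ωB97M-V/def2-TZVP by 0.6 kcal/mol; this step is itself among the 93 steps counted.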